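`C[C:5]([CH:4]=[CH2:7])=[CH2:2].C1CC1[CH:9]=[O:1]>>C[C:5]1=[CH:4][CH2:7][O:1][C@H:9](C2CC2)[CH2:2]1`

`FC(F)(F)[C:5]([CH:4]=[CH2:7])=[CH2:2].C1CC1[CH:9]=[O:1]>>FC(F)(F)[C:5]1=[CH:4][CH2:7][O:1][C@@H:9](C2CC2)[CH2:2]1`

The pair shown is made of two reactions of a single class: each time, from left to right as drawn, a hetero-Diels-Alder reaction of a diene with a heterodienophile.

The trifluoromethyl member carries a trifluoromethyl group on C5 where the methyl member carries a methyl group. The left-hand side of each reaction holds two molecules. One is a diene with the carbon chain C2, C5, C4, C7, drawn with double bonds between C2 and C5 and between C4 and C7. The other is cyclopropanecarbaldehyde, with its carbon-oxygen double bond between C9 and O1 and its cyclopropyl ring on C9. The right-hand side of each reaction holds one molecule, a six-membered ring made of C2, C5, C4, C7, O1 and C9. Two bonds are new there: C2-C9 forms, and C7-O1 forms. C5-C4 rises to a double bond. C2-C5 drops to a single bond, C4-C7 drops to a single bond, and C9-O1 drops to a single bond. The varied group stands on C5 on both sides. On the left-hand side, C5 is an inner diene carbon between C2 and C4. On the right-hand side, it is a ring carbon, double-bonded to C4 and single-bonded to C2. The group therefore stands on an atom whose bonds change, although C5 belongs to neither new bond. C2, one end of the new bond C2-C9, is next to C5, and C7 is two bonds away from it.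

The structures of reactants and products were optimised once, at B3LYP-D3(BJ)/def2-SVP, and both levels use them; a reaction energy is, for both members, the difference between the separate, relaxed molecules of the two sides, left-hand side subtracted from right-hand side; two reaction energies within 1.0 kcal/mol of each other are too close to call; otherwise the more negative one is named as the lower; only the level changes; the reaction energies stay electronic and in the gas phase.

Taken at B3LYP/def2-SVP, the reaction energy is -19.0 kcal/mol in the methyl member's case and -21.8 kcal/mol in the trifluoromethyl member's; the difference comes to 2.8 kcal/mol, and the lower value belongs to the trifluoromethyl member.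

The methyl member's reaction energy at B3LYP-D3(BJ)/def2-SVP amounts to -24.7 kcal/mol, the trifluoromethyl member's to -27.5 kcal/mol; the two differ by 2.8 kcal/mol, with the trifluoromethyl member the lower.

Run the trifluoromethyl member's reaction forwards and the methyl member's backwards, on paper: the energy of that exchange is the trifluoromethyl member's reaction energy less the methyl member's.

Putting B3LYP-D3(BJ)/def2-SVP in place of B3LYP/def2-SVP shifts the methyl member's reaction energy by -5.7 kcal/mol and the trifluoromethyl member's by -5.7 kcal/mol: the difference stays at -2.8 kcal/mol, the same to the tenth.

Within the class (1,499 counted pairs from 1,358 reactions), a pair's difference changes by a median of 0.4 kcal/mol, against 6.8 kcal/mol for a reaction energy alone, both as sizes; in eight pairs out of ten the change is 1.3 kcal/mol or less; of 1,148 pairs with a lower member at B3LYP/def2-SVP, that member is still the lower at B3LYP-D3(BJ)/def2-SVP in 1,013, the other one in 6, and the call is too close in 129; this pair was itself counted for the class.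

For a pair of the class that was not counted, the difference at B3LYP-D3(BJ)/def2-SVP can be put equal to the one at B3LYP/def2-SVP, a rule that is off by 1.3 kcal/mol or less eight times out of ten; in 1,013 of the 1,148 ranked pairs the lower member stays the same; a difference changes by 0.4 kcal/mol in the median, a reaction energy on its own shifts by 6.8 kcal/mol: at least twice as much; agreement between the two settings is counted; the accuracy of either level is a separate matter.

The rule holds exactly here: the difference is the same to the tenth at both settings; at B3LYP/def2-SVP as at B3LYP-D3(BJ)/def2-SVP, the lower reaction energy belongs to the trifluoromethyl member.

How often such an estimate holds was counted on some computed cases of the class; for further cases it may hold less often.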